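`Cl[CH2:5][C:6]([CH:3]=[N+:1]=[N-:4])=[O:8]`

Both diazoketones are drawn with the same core: a carbonyl carbon C6 bonded to the diazo carbon C3 on one side and to a methylene carbon C5 on the other. The two differ in what hangs on C5: a chlorine atom in `[N-:4]=[N+:1]=[CH:3][C:6](=[O:8])[CH2:5]Cl`, a 4-pyridyl ring in `[N-:4]=[N+:1]=[CH:3][C:6](=O)[CH2:5]c1ccncc1`. In the step, C5-C3 forms, C5-C6 breaks and C3-N1 breaks, so C5 moves over from C6 to C3 while N1 and N4 leave as dinitrogen. The varied group sits directly on an atom that gains one bond and loses another.

The forecaster reasoned that C5 would be electron-poor as it bridged C6 and C3. It reasoned that even a 4-pyridyl ring could feed electron density into C5. The forecaster expected the chlorine to pull electron density through the bonds and to make C5 a poorer migrating group. The forecaster argued that the chloromethyl group would strengthen C3-N1 in the reactant. It judged that the pyridylmethyl group would leave its diazoketone more willing to expel dinitrogen. The forecaster concluded that the 4-pyridyl member should have the lower barrier by a moderate margin.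

Barriers are counted from the reactant at its lowest located minimum; unless something else is named they are given in electronic energy, in the gas phase, at ωB97M-V/def2-TZVP//B3LYP-D3(BJ)/def2-SVP. On the direction of the change, the blind forecast that the 4-pyridyl member would have the lower barrier holds: the barrier in electronic energy above the reactant at its lowest located minimum at ωB97M-V/def2-TZVP//B3LYP-D3(BJ)/def2-SVP in the gas phase for the 4-pyridyl member, 34.0 kcal/mol, is lower than that for the chloro member, 38.0 kcal/mol. In the calculation, the barrier in electronic energy above the reactant at its lowest located minimum at ωB97M-V/def2-TZVP//B3LYP-D3(BJ)/def2-SVP in the gas phase of the 4-pyridyl member lies 4.0 kcal/mol below that of the chloro member. As for the size of that gap, the blind forecast of 2.5 kcal/mol for the gap by which the 4-pyridyl member would lie below the other, both barriers taken in electronic energy above the reactant at its lowest located minimum at ωB97M-V/def2-TZVP//B3LYP-D3(BJ)/def2-SVP in the gas phase, came out 1.5 kcal/mol too small, which counts as a hit.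

The bond orders are of Wiberg's kind, in the IAO basis and the charges are IAO charges, at B3LYP-D3(BJ)/def2-SVP. The varied group stands on C5. The next bonds to ask about are C5-C6 and C5-C3. With chlorine on C5, the optimised structure has 2.20 Å for C5-C3 and 1.62 Å for C5-C6 and 2.21 Å for C3-N1 at the transition state of the chloro member. With the ring on C5, the calculation finds 2.23 Å for C5-C3 and 1.62 Å for C5-C6 and 2.15 Å for C3-N1 at the transition state of the 4-pyridyl member. The two members are about the same in the C5-C6 distance, the charge on C5, the charge on C6, the charge on C3 and the charge on N1, all at the transition state. C3-N1 is the bond that releases dinitrogen, and here C3-N1 at the transition state of the 4-pyridyl member, 2.15 Å, is shorter than that bond at the transition state of the chloro member, 2.21 Å.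

Bond by bond, C5-C6 and C5-C3 are about equally far along at the transition state of the chloro member, and at the transition state of the chloro member, C5-C3 is less advanced than C3-N1. Turning to the ring, C5-C6 and C5-C3 are about equally far along at the transition state of the 4-pyridyl member, and C3-N1 is further along than C5-C3 at the transition state of the 4-pyridyl member. Along the path, the transition state of the chloro member is central, and the transition state of the 4-pyridyl member is early.

Where does each step end? The reaction energy in electronic energy between the separate, relaxed molecules of the two sides at ωB97M-V/def2-TZVP//B3LYP-D3(BJ)/def2-SVP in the gas phase for the chloro member, -34.3 kcal/mol, is lower than that for the 4-pyridyl member, -32.8 kcal/mol. The method that supplied the geometries has its own pair of barriers: the barrier in electronic energy above the reactant at its lowest located minimum at B3LYP-D3(BJ)/def2-SVP in the gas phase for the 4-pyridyl member, 43.6 kcal/mol, is lower than that for the chloro member, 49.0 kcal/mol.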